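Begin with the two molecules as drawn. In `CC(C)[C:5]#[N+:8][O-:3]` the carbon C5 carries an isopropyl group and is joined through N8 to the oxygen O3, which bears the formal negative charge. In `C[C:4](C=O)=[CH2:2]` the atom C4 carries a methyl group and the aldehyde group, while C2 is an unsubstituted methylene end.

Which bonds must change? C5-C4 forms and O3-C2 forms. The product `CC(C)[C:5]1=[N:8][O:3][CH2:2][C@@:4]1(C)C=O` holds a ring of five atoms, and C4 in it has four carbon neighbours. At the saddle point the reacting atoms form a ring of five atoms, and the aldehyde's carbonyl group is s-trans to the reacting C4-C2 double bond.

How high should the climb be? The forecaster reasoned that the aldehyde would speed the addition relative to a plain alkene. It reasoned that the methyl group on C4 would push back at the new bond to C5. The isopropyl group was expected to matter little, and the forecaster judged that additions of this type should be easy.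

What should the reaction give back? The forecaster reasoned that trading two pi bonds for two sigma bonds should release much energy, and it thought that the quaternary centre and the lost conjugation of the enal would trim the gain slightly.

An energy needs its convention: what follows is electronic energy at ωB97M-V/def2-TZVP on geometries from B3LYP-D3(BJ)/def2-SVP in the gas phase wherever nothing else is named, with each barrier counted from the separated molecules. For this saddle point the calculation gives a 10.4 kcal/mol barrier in electronic energy above the separated molecules at ωB97M-V/def2-TZVP//B3LYP-D3(BJ)/def2-SVP in the gas phase. The blind forecast of 12.0 kcal/mol for the barrier in electronic energy above the separated molecules at ωB97M-V/def2-TZVP//B3LYP-D3(BJ)/def2-SVP in the gas phase was 1.6 kcal/mol too high, which counts as a hit. On the energy of the whole step, the blind forecast of -43.0 kcal/mol for the reaction energy in electronic energy between the separate, relaxed molecules of the two sides at ωB97M-V/def2-TZVP//B3LYP-D3(BJ)/def2-SVP in the gas phase was 0.6 kcal/mol too low, which counts as a hit.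

What does the kind of energy do to the number? Zero-point energy is the vibrational energy that a molecule keeps even in its lowest state. Including it leads to an 11.4 kcal/mol barrier in electronic energy with zero-point energy above the separated molecules at ωB97M-V/def2-TZVP//B3LYP-D3(BJ)/def2-SVP in the gas phase. The next kind is a 10.9 kcal/mol barrier in enthalpy above the separated molecules at ωB97M-V/def2-TZVP//B3LYP-D3(BJ)/def2-SVP in the gas phase. After that comes a 24.2 kcal/mol barrier in free energy (harmonic, 1 atm) above the separated molecules at ωB97M-V/def2-TZVP//B3LYP-D3(BJ)/def2-SVP in the gas phase. With the other treatment of the low modes the result is a 24.8 kcal/mol barrier in free energy (low modes after Grimme, 1 atm) above the separated molecules at ωB97M-V/def2-TZVP//B3LYP-D3(BJ)/def2-SVP in the gas phase. The other standard state leaves a 22.9 kcal/mol barrier in free energy (low modes after Grimme, 1 M) above the separated molecules at ωB97M-V/def2-TZVP//B3LYP-D3(BJ)/def2-SVP in the gas phase.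

What do other levels make of the same geometries? Side by side, on the geometries optimised at B3LYP-D3(BJ)/def2-SVP, the saddle point's and those of the minima on both sides, the barrier in electronic energy above the separated molecules in the gas phase comes to 6.2 kcal/mol at B3LYP-D3(BJ)/def2-SVP, 11.1 kcal/mol at M06-2X/6-311+G(d,p), 6.1 kcal/mol at PBE0-D3(BJ)/def2-SVP, 9.8 kcal/mol at ωB97X-D/def2-SVP and 10.4 kcal/mol at ωB97M-V/def2-TZVP. Against the geometry's own level, in electronic energy in the gas phase, the change from B3LYP-D3(BJ)/def2-SVP to M06-2X/6-311+G(d,p)//B3LYP-D3(BJ)/def2-SVP raises the barrier, counted from the separated molecules, by 4.9 kcal/mol. Likewise, in electronic energy in the gas phase, the change from B3LYP-D3(BJ)/def2-SVP to ωB97X-D/def2-SVP//B3LYP-D3(BJ)/def2-SVP raises the barrier, counted from the separated molecules, by 3.6 kcal/mol. For the remaining functional, in electronic energy in the gas phase, the change from B3LYP-D3(BJ)/def2-SVP to PBE0-D3(BJ)/def2-SVP//B3LYP-D3(BJ)/def2-SVP moves the barrier, counted from the separated molecules, by 0.1 kcal/mol, which counts as about the same.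

And a surrounding medium? For acetonitrile, going from the gas phase to the SMD (solvation model based on density) continuum model of acetonitrile at B3LYP-D3(BJ)/def2-SVP, in electronic energy, raises the barrier, counted from the separated molecules, by 2.5 kcal/mol. For toluene, going from the gas phase to the SMD (solvation model based on density) continuum model of toluene at B3LYP-D3(BJ)/def2-SVP, in electronic energy, raises the barrier, counted from the separated molecules, by 2.1 kcal/mol.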